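In `CCc1cc[c:4]([N:1]=[N+:8]=[N-:6])[n:7]c1` the azide chain of N1, N8 and N6 sits on C4, and the ring nitrogen N7 is bonded directly to C4. The ethyl group stands on the ring carbon across from C4. The whole step is `CCc1cc[c:4]([N:1]=[N+:8]=[N-:6])[n:7]c1>>CCc1cc[c:4]2[n:1][n:8][n:6][n:7]2c1`.

The step drawn here, read from left to right, is an azide-tetrazole ring closure.

What has to happen? N7-N6 forms, and it is the one new bond on the drawn structures. The product `CCc1ccc2nnnn2c1` carries a five-membered ring fused to a six-membered one.

What should this cost? From the structures one would expect the azide to swing toward N7 and the lone pair of N7 to attack N6. The forecaster reasoned that the geometry would already hold that lone pair in place. The forecaster expected a barrier set mainly by bending the azide away from linearity.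

And which side should lie lower? The forecaster expected the ring closure to release energy. It reasoned that a new bond and a new ring would outweigh what the azide chain and the pyridine ring would give up.

How high is the barrier, then? The level is ωB97M-V/def2-TZVP//B3LYP-D3(BJ)/def2-SVP in the gas phase and the energies are given in electronic energy, unless something else is named; a barrier is counted from the reactant at its lowest located minimum. The calculation arrives at a barrier of 19.9 kcal/mol in electronic energy above the reactant at its lowest located minimum at ωB97M-V/def2-TZVP//B3LYP-D3(BJ)/def2-SVP in the gas phase. The blind forecast of 22.0 kcal/mol for the barrier in electronic energy above the reactant at its lowest located minimum at ωB97M-V/def2-TZVP//B3LYP-D3(BJ)/def2-SVP in the gas phase was 2.1 kcal/mol too high.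

Does the kind of energy matter? Starting from the bare electronic energy, the next entry is a barrier of 19.4 kcal/mol in electronic energy with zero-point energy above the reactant at its lowest located minimum at ωB97M-V/def2-TZVP//B3LYP-D3(BJ)/def2-SVP in the gas phase. Then comes a barrier of 18.8 kcal/mol in enthalpy above the reactant at its lowest located minimum at ωB97M-V/def2-TZVP//B3LYP-D3(BJ)/def2-SVP in the gas phase. The same saddle point also carries a barrier of 20.4 kcal/mol in free energy (harmonic, 1 atm) above the reactant at its lowest located minimum at ωB97M-V/def2-TZVP//B3LYP-D3(BJ)/def2-SVP in the gas phase.

The treatment of low modes after Grimme places the entropy of each vibration between that of a harmonic oscillator and that of a free rotor, nearer the rotor the softer the vibration, and it keeps zero-point energy and enthalpy harmonic. With that treatment the step has a barrier of 20.1 kcal/mol in free energy (low modes after Grimme, 1 atm) above the reactant at its lowest located minimum at ωB97M-V/def2-TZVP//B3LYP-D3(BJ)/def2-SVP in the gas phase. For the other standard state, the two treatments give a barrier of 20.4 kcal/mol in free energy (harmonic, 1 M) above the reactant at its lowest located minimum at ωB97M-V/def2-TZVP//B3LYP-D3(BJ)/def2-SVP in the gas phase and a barrier of 20.1 kcal/mol in free energy (low modes after Grimme, 1 M) above the reactant at its lowest located minimum at ωB97M-V/def2-TZVP//B3LYP-D3(BJ)/def2-SVP in the gas phase.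

Does the level of theory matter? Keeping the structures of the saddle point and of the minima on both sides as B3LYP-D3(BJ)/def2-SVP gave them, the barrier in electronic energy above the reactant at its lowest located minimum in the gas phase is 20.4 kcal/mol at B3LYP-D3(BJ)/def2-SVP, 17.6 kcal/mol at B3LYP-D3(BJ)/6-31G(d), 23.3 kcal/mol at M06-2X/def2-TZVP, 19.7 kcal/mol at PBE0-D3(BJ)/def2-TZVP and 19.9 kcal/mol at ωB97M-V/def2-TZVP. Taking the geometry's own level as the reference, going from B3LYP-D3(BJ)/def2-SVP to B3LYP-D3(BJ)/6-31G(d)//B3LYP-D3(BJ)/def2-SVP, in electronic energy in the gas phase, lowers the barrier, counted from the reactant at its lowest located minimum, by 2.8 kcal/mol. Next, going from B3LYP-D3(BJ)/def2-SVP to M06-2X/def2-TZVP//B3LYP-D3(BJ)/def2-SVP, in electronic energy in the gas phase, raises the barrier, counted from the reactant at its lowest located minimum, by 3.0 kcal/mol. Finally, going from B3LYP-D3(BJ)/def2-SVP to PBE0-D3(BJ)/def2-TZVP//B3LYP-D3(BJ)/def2-SVP, in electronic energy in the gas phase, moves the barrier, counted from the reactant at its lowest located minimum, by 0.6 kcal/mol, which counts as about the same.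

What does a surrounding solvent do? Going from the gas phase to a conductor-like polarizable continuum model of acetonitrile at B3LYP-D3(BJ)/def2-SVP, in electronic energy, lowers the barrier, counted from the reactant at its lowest located minimum, by 1.6 kcal/mol. With a second model of that solvent, going from the gas phase to the SMD (solvation model based on density) continuum model of acetonitrile at B3LYP-D3(BJ)/def2-SVP, in electronic energy, lowers the barrier, counted from the reactant at its lowest located minimum, by 2.3 kcal/mol. For another solvent, going from the gas phase to a conductor-like polarizable continuum model of toluene at B3LYP-D3(BJ)/def2-SVP, in electronic energy, moves the barrier, counted from the reactant at its lowest located minimum, by 0.8 kcal/mol, which counts as about the same. With its second model, going from the gas phase to the SMD (solvation model based on density) continuum model of toluene at B3LYP-D3(BJ)/def2-SVP, in electronic energy, lowers the barrier, counted from the reactant at its lowest located minimum, by 1.5 kcal/mol.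

Where does the step lead? The path ends with a reaction energy in electronic energy between the minima at the two ends of the path at ωB97M-V/def2-TZVP//B3LYP-D3(BJ)/def2-SVP in the gas phase that comes to -5.2 kcal/mol. The two molecules show a reaction energy in electronic energy between the separate, relaxed molecules of the two sides at ωB97M-V/def2-TZVP//B3LYP-D3(BJ)/def2-SVP in the gas phase that comes to -5.2 kcal/mol. The blind forecast of -5.0 kcal/mol for the reaction energy in electronic energy between the separate, relaxed molecules of the two sides at ωB97M-V/def2-TZVP//B3LYP-D3(BJ)/def2-SVP in the gas phase was 0.2 kcal/mol too high, which counts as a hit. The geometry's own level has a reaction energy in electronic energy between the minima at the two ends of the path at B3LYP-D3(BJ)/def2-SVP in the gas phase that comes to 0.8 kcal/mol.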